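How hard is it for this ring to give up its sulfur fragment, `C[C:5]1=[C:1](c2ccc(C(F)(F)F)cc2)[CH2:4][O:9][S@@:3](=O)[CH2:6]1>>C[C:5]([C:1](c1ccc(C(F)(F)F)cc1)=[CH2:4])=[CH2:6].O=[S:3]=[O:9]`, and what does its transition state look like?

The forecaster pictured the ring coming apart in one motion, so that C4 and C6 would end up as the methylene ends of a diene and the sulfur fragment would leave as a neutral, very stable small molecule.

As drawn, from left to right, this step is a retro-hetero-Diels-Alder loss of sulfur dioxide from a sultine to a diene.

Read the drawing with me first. The ring has six atoms, C1, C4, O9, S3, C6 and C5, with a double bond between C1 and C5. C4 and C6 are the two ring methylene carbons, one bonded to O9 and the other to S3. C1 carries an aryl ring with a trifluoromethyl group, C5 carries a methyl group, and S3 carries a second oxygen. C4-O9 and C6-S3 are the two bonds that break. C5-C1 drops to a single bond, while C6-C5 and C1-C4 rise to double bonds. O9-S3 rises to a double bond in the departing sulfur dioxide.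

Take the two breaking bonds next. The forecaster reasoned that the carbon-oxygen bond would be short and strong and that the carbon-sulfur bond would be longer and weaker. It reasoned that sulfur would be soft and polarizable. The forecaster concluded that the carbon-sulfur bond should stretch much further than the carbon-oxygen bond at the transition state.

The energy came next in that reasoning. The forecaster expected the aryl group on C1 to conjugate with the forming diene and the methyl group on C5 to lend the other new double bond some extra stabilisation. The forecaster reasoned that both groups should lower the barrier somewhat. It also expected the release of the sulfur fragment to supply a strong driving force. The forecaster judged that the electronic energy change should be close to neutral or mildly uphill, and it concluded that the transition state should be central.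

Now to the calculated structures, one bond at a time, starting on the sulfur side. The path opens with C6-S3 measuring 1.85 Å at the reactant end of the path and reaches C6-S3 measuring 2.21 Å at the transition state. The forecast of 2.50 Å for C6-S3 came out 0.29 Å too long.

On the oxygen side, the path opens with C4-O9 measuring 1.42 Å at the reactant end of the path and then comes C4-O9 measuring 2.00 Å at the transition state. The forecast of 2.05 Å for C4-O9 came out 0.05 Å too long, which counts as a hit. The guess that the carbon-sulfur bond would stretch much further did not hold: C4-O9 has lengthened more than C6-S3.

Lengths are one measure, and bond orders are another. By bond order is meant the Wiberg bond order in the IAO basis, by charge the IAO charge, at B3LYP-D3(BJ)/def2-SVP. The saddle point has C6-S3 with a bond order of 0.45 at the transition state and C4-O9 with a bond order of 0.38. The carbon skeleton of the coming diene shows C6-C5 with a bond order of 1.33, C1-C4 with a bond order of 1.42 and C5-C1 with a bond order of 1.37. At the sulfur fragment stands O9-S3 with a bond order of 1.11.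

Look at the departing fragment as well. The path carries a charge of -0.56 e on O9 at the reactant end of the path, and the saddle point carries a charge of -0.69 e on O9 at the transition state. Its sulfur atom shows a charge of 1.25 e on S3 at the reactant end of the path, and then a charge of 1.27 e on S3 at the transition state.

So where on the path does the saddle point stand? C6-S3 stands at 51% of its change in bond order, and C4-O9 stands at 60% of its change in bond order. The two breaking bonds have made 56% of their change in bond order on average. The blind forecast that the transition state would be central holds: the transition state is central.

That leaves the energies. Energies are given in electronic energy at ωB97M-V/def2-TZVP//B3LYP-D3(BJ)/def2-SVP in the gas phase, unless something else is named, and a barrier is counted from the reactant at its lowest located minimum. The balance of the whole step comes to a 10.2 kcal/mol reaction energy in electronic energy between the separate, relaxed molecules of the two sides at ωB97M-V/def2-TZVP//B3LYP-D3(BJ)/def2-SVP in the gas phase. The climb itself is a barrier of 23.0 kcal/mol in electronic energy above the reactant at its lowest located minimum at ωB97M-V/def2-TZVP//B3LYP-D3(BJ)/def2-SVP in the gas phase. The blind forecast of 27.0 kcal/mol for the barrier in electronic energy above the reactant at its lowest located minimum at ωB97M-V/def2-TZVP//B3LYP-D3(BJ)/def2-SVP in the gas phase came out 4.0 kcal/mol too high.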